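On seeing `O1[C@@H]2[C@H]([C@@H](Cc3ccccc3)N(C[C:4]#[CH:9])C(N(CC#C)[C@@H]2Cc2ccccc2)=O)OC1(C)C.[N:1](C1CCCCC1)=[N+:8]=[N-:5]>>C1(CCCCC1)[n:1]1[cH:9][c:4](CN2C(N([C@@H]([C@@H]3OC(C)(C)O[C@H]3[C@H]2Cc2ccccc2)Cc2ccccc2)CC#C)=O)[n:5][n:8]1` the forecaster thought that the alkyne was essentially unactivated. The forecaster was shown the structures, the bonds that change, the method and the questions, but no number.

The reaction is a cycloaddition of an azide to a terminal alkyne that gives the 1,4-triazole.

In the reactants C4 and C9 are the two carbons of one propargyl alkyne. C9 bears the hydrogen, and C4 is joined to the methylene group on a urea nitrogen. The cyclic urea also carries two benzyl groups. In the azide N1 bears the cyclohexyl ring, N8 stands in the middle and N5 is the terminal nitrogen. C9-N1 and C4-N5 are the two bonds that form, and they close a triazole ring. In the product the second propargyl group is drawn unchanged.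

The forecaster reasoned that the urea nitrogen would exert only a mild inductive pull through the methylene group. It judged the cyclohexyl group to be a simple electron-donating alkyl group. It expected no strong donor-acceptor pairing to lower the barrier. The cost was expected to lie in the distortion of the azide from linearity and the bending of the alkyne. The forecaster reasoned that a barrier in electronic energy should lie below the free-energy barrier. It argued that dispersion contact between the azide and the benzyl groups and urea framework should lower the transition state in the gas phase. The forecaster concluded with one figure for the barrier.

For the two forming bonds the forecaster reasoned that C4-N5 should be the less advanced contact because C4 carried the substituent and N5 was the end of the dipole. It thought C9-N1 should be the more advanced contact since it joined the terminal carbon to the substituted nitrogen. The forecaster guessed a C9-N1 distance shorter than the C4-N5 distance at the transition state.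

Counting starts at the isolated molecules, with gas-phase electronic energy. The geometries and energies are those of OrbMol v2 (a neural network potential). The potential imitates ωB97M-V with def2-TZVPD. Geometries and energies both include a correction from a small network taught on similar steps at the potential's target DFT level.

How high is the climb? The calculation arrives at a barrier that comes to 17.6 kcal/mol, and the blind guess of 19.0 kcal/mol for the barrier ended up 1.4 kcal/mol too high. The step as a whole carries an energy of reaction of -80.0 kcal/mol between the isolated, relaxed molecules of both sides. The barrier is that of a single initial conformer.

Turning to the structures, GFN2-xTB yielded charges and Wiberg bond orders. For the alkyne, the saddle point has C9-C4 with a bond order of 2.58 in the transition structure. The azide there shows N1-N8 with a bond order of 1.48 and N8-N5 with a bond order of 2.06. The two forming bonds carry C9-N1 with a bond order of 0.24 and C4-N5 with a bond order of 0.27.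

The new ring in the product has C9-N1 measuring 1.35 Å at the path's end and C4-N5 measuring 1.36 Å at the product end.

For the bond at the terminal carbon, the optimised saddle point shows a C9-N1 distance of 2.17 Å in the transition structure, and the forecast of 2.10 Å for C9-N1 was 0.07 Å too short. C4-N5 at the saddle point, 2.12 Å, is shorter than C9-N1, 2.17 Å, and the blind guess of 2.24 Å for C4-N5 at the saddle proved 0.12 Å too long.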